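By which paths do `CC[N+:4](=[CH2:8])[O-:7]` and `C[C:1]([N+](=O)[O-])=[CH2:9]` close a ring, and what does the calculation find for each path?

Two bonds have to form, one at C8 and one at O7, and both end on the two carbons of the double bond C1-C9. No bond breaks: C8-N4 drops to a single bond and C1-C9 drops to a single bond. N4 stays bonded to C8 and O7, and the new ring holds five atoms: N4, C8, O7, C1 and C9. C1 carries the methyl group and the nitro group, while C9 is a methylene end. That leaves two ways to connect the atoms. One way makes C8-C1 and O7-C9, with the substituted carbon bound to carbon: `CC[N+:4](=[CH2:8])[O-:7].C[C:1]([N+](=O)[O-])=[CH2:9]>>CC[N:4]1[CH2:8][C@:1](C)([N+](=O)[O-])[CH2:9][O:7]1`. The other way makes C8-C9 and O7-C1, with the substituted carbon bound to oxygen: `CC[N+:4](=[CH2:8])[O-:7].C[C:1]([N+](=O)[O-])=[CH2:9]>>CC[N:4]1[CH2:8][CH2:9][C@:1](C)([N+](=O)[O-])[O:7]1`. Each way goes by two paths, named exo and endo, and the drawn products of each pair are mirror images: `CCN1C[C@](C)([N+](=O)[O-])CO1` and `CCN1C[C@@](C)([N+](=O)[O-])CO1` on the carbon side, `CCN1CC[C@](C)([N+](=O)[O-])O1` and `CCN1CC[C@@](C)([N+](=O)[O-])O1` on the oxygen side. The configuration drawn at C1 is arbitrary, since each path gives both enantiomers.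

Throughout, the charges are IAO charges and the bond orders are of Wiberg's kind, in the IAO basis, at B3LYP-D3(BJ)/def2-SVP. How far have the new bonds come at each transition state? How high is each barrier? Do the four barriers part by the atom that takes C1, or by the shape? What tells the transition states apart?

Start with C8 reaching C1 and O7 reaching C9 in the exo shape. The calculation places C8-C1 at 2.26 Å and O7-C9 at 1.91 Å at the transition state of the exo substituted carbon at carbon path. Now the other connection, C8 reaching C9 and O7 reaching C1, in the endo shape. The optimised structure has C8-C9 at 2.05 Å and O7-C1 at 2.28 Å at the transition state of the endo substituted carbon at oxygen path. The same connection in the exo shape comes next. There the computed geometry has C8-C9 at 2.07 Å and O7-C1 at 2.24 Å at the transition state of the exo substituted carbon at oxygen path. Back to C8 reaching C1, now in the endo shape. Here the structure shows C8-C1 at 2.24 Å and O7-C9 at 1.91 Å at the transition state of the endo substituted carbon at carbon path.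

Next, how high does each path go? Unless something else is named, an energy here is an electronic energy at ωB97M-V/def2-TZVP on geometries from B3LYP-D3(BJ)/def2-SVP in the gas phase, and a barrier is counted from the separated molecules. Side by side, in rising order of the barrier in electronic energy above the separated molecules at ωB97M-V/def2-TZVP//B3LYP-D3(BJ)/def2-SVP in the gas phase: the endo substituted carbon at oxygen path, 5.9 kcal/mol, and the endo substituted carbon at carbon path, 6.0 kcal/mol, about the same; the exo substituted carbon at carbon path, 8.1 kcal/mol, and the exo substituted carbon at oxygen path, 8.3 kcal/mol, about the same. The series spans a range of 2.4 kcal/mol between the lowest and the highest value of the barrier in electronic energy above the separated molecules at ωB97M-V/def2-TZVP//B3LYP-D3(BJ)/def2-SVP in the gas phase in the series. Inside the pair named endo, the barrier in electronic energy above the separated molecules at ωB97M-V/def2-TZVP//B3LYP-D3(BJ)/def2-SVP in the gas phase of the endo substituted carbon at carbon path and that of the endo substituted carbon at oxygen path lie 0.1 kcal/mol apart, which counts as about the same. The endo substituted carbon at oxygen path and the endo substituted carbon at carbon path lie too close to name a winner. Across the two shapes on the oxygen side, the barrier in electronic energy above the separated molecules at ωB97M-V/def2-TZVP//B3LYP-D3(BJ)/def2-SVP in the gas phase of the exo substituted carbon at oxygen path lies 2.4 kcal/mol above that of the endo substituted carbon at oxygen path. Turning to the exo path on the carbon side, the barrier in electronic energy above the separated molecules at ωB97M-V/def2-TZVP//B3LYP-D3(BJ)/def2-SVP in the gas phase of the exo substituted carbon at carbon path lies 2.2 kcal/mol above that of the endo substituted carbon at oxygen path.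

What tells the four transition states apart? Take their position along the path. On the oxygen side, the transition state of the endo substituted carbon at oxygen path is early, and the transition state of the exo substituted carbon at oxygen path is early. On the carbon side, the transition state of the exo substituted carbon at carbon path is central, and the transition state of the endo substituted carbon at carbon path is central. Which new bond has come further where C1 meets O7? At the transition state of the endo substituted carbon at oxygen path, O7-C1 is less advanced than C8-C9, and at the transition state of the exo substituted carbon at oxygen path, C8-C9 is further along than O7-C1.

The charges on the two carbons of the former double bond come next. The computed structures show C1 with a charge of -0.02 e at the transition state of the exo substituted carbon at carbon path and C9 with a charge of -0.17 e. Beside these stand C9 with a charge of -0.28 e at the transition state of the endo substituted carbon at oxygen path and C1 with a charge of 0.08 e. The remaining two paths have C9 with a charge of -0.30 e at the transition state of the exo substituted carbon at oxygen path and C1 with a charge of 0.08 e, and then C1 with a charge of -0.02 e at the transition state of the endo substituted carbon at carbon path and C9 with a charge of -0.17 e. What does O7 carry at these points? It appears as O7 with a charge of -0.39 e at the transition state of the exo substituted carbon at carbon path and O7 with a charge of -0.40 e at the transition state of the endo substituted carbon at oxygen path. The other two structures have O7 with a charge of -0.42 e at the transition state of the exo substituted carbon at oxygen path and O7 with a charge of -0.39 e at the transition state of the endo substituted carbon at carbon path.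

The same saddle points have barriers from the method of the geometries too. The calculation has a 2.8 kcal/mol barrier in electronic energy above the separated molecules at B3LYP-D3(BJ)/def2-SVP in the gas phase on the exo substituted carbon at carbon path and a -1.9 kcal/mol barrier in electronic energy above the separated molecules at B3LYP-D3(BJ)/def2-SVP in the gas phase on the endo substituted carbon at oxygen path. Beside them stand a 1.9 kcal/mol barrier in electronic energy above the separated molecules at B3LYP-D3(BJ)/def2-SVP in the gas phase on the exo substituted carbon at oxygen path and a 0.7 kcal/mol barrier in electronic energy above the separated molecules at B3LYP-D3(BJ)/def2-SVP in the gas phase on the endo substituted carbon at carbon path.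

Finally, the products against the starting molecules. In rising order of the reaction energy in electronic energy between the separate, relaxed molecules of the two sides at ωB97M-V/def2-TZVP//B3LYP-D3(BJ)/def2-SVP in the gas phase: the endo substituted carbon at oxygen path, -39.6 kcal/mol, and the exo substituted carbon at oxygen path, -39.6 kcal/mol, about the same; the exo substituted carbon at carbon path, -33.7 kcal/mol, and the endo substituted carbon at carbon path, -33.6 kcal/mol, about the same. The small gap between the mirror-image products on the carbon side can only come from the conformers computed.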